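Shown `F[C:1]([CH:2]=[CH2:7])=[CH2:8].N#CCOC(=O)[CH:4]=[CH2:9]>>N#CCOC(=O)[C@H:4]1[CH2:7][CH:2]=[C:1](F)[CH2:8][CH2:9]1`, a forecaster would think of the ends C7 and C8 closing onto C4 and C9.

The step drawn here, read from left to right, is a Diels-Alder reaction. Partner A is `[CH2:7]=[CH:2][C:1](=[CH2:8])F`, which bears C1, C2, C7 and C8, and partner B is `[CH2:9]=[CH:4]C(=O)OCC#N`, which bears C4 and C9.

Before anything is estimated, what can be read off the drawing? Fluorine sits on C1 and the ester group sits on C4, with the cyano group at the far end of that ester. C7, C8 and C9 are methylene ends, and C4 carries one hydrogen beside its ester group. Two bonds form, C7-C4 and C8-C9, and they close a ring of six carbons. C2-C1 rises to a double bond, while C7-C2, C1-C8 and C4-C9 each drop to a single bond. The product ring bears the fluorine on C1 and the ester group on C4, and the cyano group stays untouched. The drawing says nothing on energies or on the distances at the saddle point.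

So which of the two new bonds should run ahead? The forecaster reasoned that the fluorine on C1 would act as a weak donor into partner A. It reasoned that this donation would bias the larger frontier coefficient toward C8. The forecaster argued that the ester group would withdraw density from C9. It concluded that C8 and C9 would be the electronically matched pair. In the forecaster's view C8-C9 should run ahead at the transition state, and C7-C4 should lag and be appreciably longer.

How high should the barrier be? The forecaster judged partner B to be moderately activated and partner A slightly activated. It reasoned that a barrier counted from separated molecules would have to include the entropy lost when two species become one. The forecaster inferred a figure for the free energy barrier from these two points.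

How far along should the saddle point be? The forecaster pictured both forming bonds still far from their product lengths. It concluded that the transition state would be early.

What has to be known now is what the calculation holds. The transition state in question is exo, with the ester carbonyl group s-cis to the C4-C9 double bond, and its reacting atoms form a ring of six atoms. What is the distance across the C8-C9 gap? The optimised structure has C8-C9 measuring 2.05 Å at the transition state. The forecast of 2.15 Å for C8-C9 came out 0.10 Å too long, which counts as a hit. And across the C7-C4 gap? The same geometry has C7-C4 measuring 2.55 Å. The forecast of 2.45 Å for C7-C4 came out 0.10 Å too short, which counts as a hit. C7-C4 at the transition state, 2.55 Å, is longer than C8-C9, 2.05 Å. What do these two distances have to reach? The path ends with C8-C9 measuring 1.53 Å at the product end of the path and C7-C4 measuring 1.54 Å.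

How much bond is present at the saddle point? Charges are IAO charges and bond orders are Wiberg bond orders in the IAO basis, at B3LYP-D3(BJ)/def2-SVP. The saddle point carries C8-C9 with a bond order of 0.47 at the transition state and C7-C4 with a bond order of 0.23. Inside partner A it has C2-C1 with a bond order of 1.30, C7-C2 with a bond order of 1.61 and C1-C8 with a bond order of 1.40. In partner B stands C4-C9 with a bond order of 1.44. Has charge passed between the partners by then? Partner A has given up 0.15 e of charge at the transition state, and partner B has taken up 0.15 e of charge at the transition state. How far has each new bond come along its way? C8-C9 has covered 46% of the way to its product bond order at the transition state, and C7-C4 has covered 24% of the way to its product bond order. The two forming bonds have made 35% of their change in bond order on average. Along the path C7-C4 lags behind C8-C9. The blind forecast that the transition state would be early holds: the transition state is early.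

What remains is the question of energy. What follows is free energy (harmonic, 1 M) at ωB97X-D/def2-TZVP on geometries from B3LYP-D3(BJ)/def2-SVP in the gas phase wherever nothing else is named, with each barrier counted from the separated molecules. Where does the product end stand relative to the start? The calculation returns a reaction energy of -29.9 kcal/mol in free energy (harmonic, 1 M) between the separate, relaxed molecules of the two sides at ωB97X-D/def2-TZVP//B3LYP-D3(BJ)/def2-SVP in the gas phase. What does the saddle point cost, and which partner pays? On the electronic side, the 17.9 kcal/mol of electronic energy to distort partner A, the 10.3 kcal/mol of electronic energy to distort partner B and the electronic interaction energy of -19.0 kcal/mol between them add up to the barrier of 9.2 kcal/mol in electronic energy above the separated molecules at B3LYP-D3(BJ)/def2-SVP in the gas phase. The electronic distortion energy of partner A at B3LYP-D3(BJ)/def2-SVP in the gas phase, 17.9 kcal/mol, is larger than that of partner B, 10.3 kcal/mol. And the free energy of the climb? The step comes with a 28.6 kcal/mol barrier in free energy (harmonic, 1 M) above the separated molecules at ωB97X-D/def2-TZVP//B3LYP-D3(BJ)/def2-SVP in the gas phase. The blind forecast of 27.5 kcal/mol for the barrier in free energy (harmonic, 1 M) above the separated molecules at ωB97X-D/def2-TZVP//B3LYP-D3(BJ)/def2-SVP in the gas phase came out 1.1 kcal/mol too low, which counts as a hit.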